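`O=C1CC[CH:9]=[C:3]1Br.C1CC1[C:6](=[O:2])[O:5][OH:10]>>O=C1CC[C@@H:9]2[C@@:3]1(Br)[O:10]2.C1CC1[C:6]([OH:2])=[O:5]`

`O=C1CC[CH:9]=[C:3]1Br.Fc1cc(F)cc([C:6](=[O:2])[O:5][OH:10])c1>>O=C1CC[C@H:9]2[C@:3]1(Br)[O:10]2.Fc1cc(F)cc([C:6]([OH:2])=[O:5])c1`

One class holds both reactions shown: taken from left to right as drawn, either one is an epoxidation of an alkene by a peracid (the Prilezhaev reaction).

The cyclopropyl member and the 3,5-difluorophenyl member share one alkene partner on the left-hand side: a ketone built on a five-membered ring. In this ketone, C3 carries bromine and is double-bonded to C9. Beside it stands the peracid, in which C6 is double-bonded to O2 and single-bonded to O5, O5 is joined to O10, and O10 bears H10. The right-hand side of each reaction holds an epoxide and a carboxylic acid. In the epoxide, O10 bridges C3 and C9; in the acid, the former H10 stands on O2.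

The same bonds change in both reactions. C9-O10, C3-O10 and H10-O2 are new bonds, while O10-H10 and O10-O5 are gone. C9-C3 drops to a single bond, C6-O2 drops to a single bond, and O5-C6 rises to a double bond.

The one group changed from member to member is the group on C6: a cyclopropyl group in the cyclopropyl member, a 3,5-difluorophenyl group in the 3,5-difluorophenyl member. On the left-hand side it stands directly on C6, an atom whose bonds to O2 and O5 change, and it lies further off from O10, C3 and C9. On the right-hand side it stands on C6 of the acid, a separate molecule from the epoxide that holds C3, C9 and O10.

Right-hand side less left-hand side, taken between the separate, relaxed molecules of the two sides: that is either member's reaction energy; the reaction energies compared are electronic ones, for the gas phase; the four numbers rest on the structures optimised at B3LYP-D3(BJ)/def2-SVP; lower means more negative or less positive, and a lower member is named only where the two differ by more than 1.0 kcal/mol.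

At B3LYP/def2-SVP the cyclopropyl member shows a reaction energy of -42.1 kcal/mol, the 3,5-difluorophenyl member one of -43.6 kcal/mol; the two differ by 1.5 kcal/mol, with the 3,5-difluorophenyl member the lower.

At B3LYP-D3(BJ)/def2-SVP the reaction energy of the cyclopropyl member is -42.4 kcal/mol and that of the 3,5-difluorophenyl member -43.8 kcal/mol; the 3,5-difluorophenyl member's reaction energy is the lower of the two, by 1.4 kcal/mol.

The 3,5-difluorophenyl member's reaction energy less the cyclopropyl member's equals the energy of an exchange on paper, in which the 3,5-difluorophenyl member's reaction runs forwards and the cyclopropyl member's backwards.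

The step from B3LYP/def2-SVP to B3LYP-D3(BJ)/def2-SVP changes the reaction energy of the cyclopropyl member by -0.3 kcal/mol and that of the 3,5-difluorophenyl member by -0.2 kcal/mol; the difference between the two changes by 0.1 kcal/mol, from -1.5 kcal/mol to -1.4 kcal/mol.

Within the class (756 counted pairs from 492 reactions), a pair's difference changes by a median of 0.1 kcal/mol, against 0.1 kcal/mol for a reaction energy alone, both as sizes; in eight pairs out of ten the change is 0.2 kcal/mol or less; of 426 pairs with a lower member at B3LYP/def2-SVP, that member is still the lower at B3LYP-D3(BJ)/def2-SVP in 410, the other one in none, and the call is too close in 16; this pair is one of the pairs counted for the class.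

On a further pair from this class, take the difference at B3LYP-D3(BJ)/def2-SVP to be its value at B3LYP/def2-SVP: within 0.2 kcal/mol of that value eight times out of ten; in 410 of the 426 ranked pairs the lower member stays the same; for a single reaction energy the median shift, 0.1 kcal/mol, is not above the 0.1 kcal/mol by which a difference changes; the 0.2 kcal/mol reflects how the differences scatter, not how accurate either level is.

Held against that rule, this pair's difference changes by 0.1 kcal/mol, within the rule's 0.2 kcal/mol; at B3LYP/def2-SVP as at B3LYP-D3(BJ)/def2-SVP, the lower reaction energy belongs to the 3,5-difluorophenyl member.

How often such an estimate holds was counted on some computed cases of the class; for further cases it may hold less often.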